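In `C[C:8]#[N+:4][S-:1].CC(=O)O[C:6]1=[CH:5]CCC1>>CC(=O)O[C@@:6]12CCC[C@@H:5]1[C:8](C)=[N:4][S:1]2`, C8 carries a methyl group and N4 the formal positive charge, while S1, at the end of that chain, bears the formal negative charge. On the other partner, the acetoxy group stands on C6 through its oxygen, and the neighbouring C5 carries one hydrogen. Both carbons belong to a five-membered ring whose other three atoms are methylene carbons.

Which bonds change? C8-C5 forms and S1-C6 forms, so a new five-membered ring closes through C6, C5, C8, N4 and S1. C5-C6 drops to a single bond. C8-N4 is drawn triple on the left and double on the right. On the right, C6 carries both the acetoxy oxygen and S1, and C5 keeps its hydrogen. The step drawn here, read from left to right, is a 1,3-dipolar cycloaddition of a nitrile sulfide to an alkene.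

What is open is how high the barrier to this ring closure stands, and how far its number differs from level to level. The saddle point and the minima on both sides were optimised at B3LYP-D3(BJ)/def2-SVP, and each other level here is a single point on those structures. What follows is electronic energy at B3LYP-D3(BJ)/def2-SVP in the gas phase wherever nothing else is named, with each barrier counted from the separated molecules. At the optimised saddle point, the calculation arrives at a barrier of 6.8 kcal/mol in electronic energy above the separated molecules at B3LYP-D3(BJ)/def2-SVP in the gas phase.

What does the saddle point give with the basis set changed? A single point there yields a barrier of 10.1 kcal/mol in electronic energy above the separated molecules at B3LYP-D3(BJ)/def2-TZVP//B3LYP-D3(BJ)/def2-SVP in the gas phase.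

And with another functional on the original basis set? That single point comes to a barrier of 6.5 kcal/mol in electronic energy above the separated molecules at PBE0-D3(BJ)/def2-SVP//B3LYP-D3(BJ)/def2-SVP in the gas phase.

What of a third functional with a basis set of its own? The same saddle point then carries a barrier of 11.4 kcal/mol in electronic energy above the separated molecules at M06-2X/6-31G(d)//B3LYP-D3(BJ)/def2-SVP in the gas phase.

Now the whole step, from the separate reactants to the bicyclic product: what does each level give? The optimised minima start with a -46.6 kcal/mol reaction energy in electronic energy between the separate, relaxed molecules of the two sides at B3LYP-D3(BJ)/def2-SVP in the gas phase. With the basis set changed, the step comes to a -43.8 kcal/mol reaction energy in electronic energy between the separate, relaxed molecules of the two sides at B3LYP-D3(BJ)/def2-TZVP//B3LYP-D3(BJ)/def2-SVP in the gas phase. The next single points give a -54.7 kcal/mol reaction energy in electronic energy between the separate, relaxed molecules of the two sides at PBE0-D3(BJ)/def2-SVP//B3LYP-D3(BJ)/def2-SVP in the gas phase. The last of them yields a -50.8 kcal/mol reaction energy in electronic energy between the separate, relaxed molecules of the two sides at M06-2X/6-31G(d)//B3LYP-D3(BJ)/def2-SVP in the gas phase.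

How far does each barrier stand from the number at the level of the optimisation? Taking the basis set first, going from B3LYP-D3(BJ)/def2-SVP to B3LYP-D3(BJ)/def2-TZVP//B3LYP-D3(BJ)/def2-SVP, in electronic energy in the gas phase, raises the barrier, counted from the separated molecules, by 3.3 kcal/mol. For the second functional, going from B3LYP-D3(BJ)/def2-SVP to PBE0-D3(BJ)/def2-SVP//B3LYP-D3(BJ)/def2-SVP, in electronic energy in the gas phase, moves the barrier, counted from the separated molecules, by 0.4 kcal/mol, which counts as about the same. For the third, going from B3LYP-D3(BJ)/def2-SVP to M06-2X/6-31G(d)//B3LYP-D3(BJ)/def2-SVP, in electronic energy in the gas phase, raises the barrier, counted from the separated molecules, by 4.6 kcal/mol. Outside that comparison, ωB97M-V/def2-TZVP, which benchmarks usually find more accurate, gives this step a reaction energy of -54.5 kcal/mol on the same geometries. ωB97M-V/def2-TZVP also gives this step a barrier of 11.8 kcal/mol, though there it is not clearly the better level.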